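A: One bond forms and two break in `Clc1ccc[c:1]([S@@+:4]([CH2-:3])[CH2:9][CH3:7])c1>>Clc1ccc[c:1]([S:4][CH3:3])c1.[CH2:9]=[CH2:7]`: H7-C3 forms, H7-C7 breaks and C9-S4 breaks.

B: Read the left side for me.

A: S4 bears a formal plus charge and holds three carbons: C1 of the aromatic ring, the methylene carbon C3 with its formal minus charge, and C9 of the ethyl group. C9 is a methylene carbon. C7 is the methyl end of that ethyl group, and H7 is one of its three hydrogens. The chlorine stands meta to C1 on the ring.

B: Now the right side.

A: S4 has no formal charge there and holds two carbons, C1 and C3. C3 carries three hydrogens, the former H7 among them, and is a methyl group on sulfur. C9 and C7 have left as the alkene, each with two hydrogens, and C7-C9 rises to a double bond. The ring and its chlorine are drawn alike on both sides.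

B: Give the step its name.

A: The step drawn here, read from left to right, is an alpha',beta elimination of a free sulfonium ylide over five centres, the ylide carbon taking the beta hydrogen, giving an alkene and a sulfide.

B: State the footing of the numbers.

A: Energies are given in electronic energy at B3LYP-D3(BJ)/def2-SVP in the gas phase and a barrier is counted from the minimum at the reactant end of the path, unless something else is named. The bond orders are of Wiberg's kind, in the IAO basis and the charges are IAO charges.

B: Then take H7 with its two carbons, C3 and C7, and take C9-S4 beside them.

A: 26% into the stretch of the path in which the bonds change, the electronic energy at B3LYP-D3(BJ)/def2-SVP in the gas phase stands at 7.2 kcal/mol above the minimum at the reactant end of the path; H7-C3 is 2.28 Å long (bond order 0.06), H7-C7 is 1.12 Å long (0.90), C9-S4 is 2.00 Å long (0.68).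

B: How high is the barrier for this step?

A: The calculation finds a barrier that comes to 12.2 kcal/mol above the minimum at the reactant end of the path, in electronic energy at B3LYP-D3(BJ)/def2-SVP in the gas phase. Beside it stands a barrier that comes to 20.7 kcal/mol above the minimum at the reactant end of the path, in electronic energy at ωB97M-V/def2-TZVP//B3LYP-D3(BJ)/def2-SVP in the gas phase.

B: Where does the transition state lie?

A: The transition state lies at 58% of the stretch of the path in which the bonds change.

B: At that saddle point, which has come further, C9-S4 or H7-C3?

A: C9-S4 is further along than H7-C3 at the transition state.

B: And C9-S4 against H7-C7?

A: C9-S4 is further along than H7-C7 at the transition state.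

B: How far have the three forming and breaking bonds come there, by bond order?

A: The three forming and breaking bonds have made 34% of their change in bond order at the transition state, on average: by that measure (under 40% early, over 60% late) it is early; where it lies on the way, in per cent of the stretch, is another measure.

B: Look again at H7, C3 and C7, and at C9-S4.

A: 58% into the stretch of the path in which the bonds change, the electronic energy at B3LYP-D3(BJ)/def2-SVP in the gas phase stands at 12.2 kcal/mol above the minimum at the reactant end of the path; H7-C3 is 1.73 Å long (bond order 0.26), H7-C7 is 1.21 Å long (0.69), C9-S4 is 2.30 Å long (0.44). From the point at 58% of that stretch the energy has 46.4 kcal/mol yet to fall to the minimum at the product end of the path. The step comes with a -34.2 kcal/mol reaction energy between the minima at the two ends of the path, in electronic energy at B3LYP-D3(BJ)/def2-SVP in the gas phase.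

B: Do H7-C7 and H7-C3 change together or one after the other?

A: Along the path H7-C7 and H7-C3 change together.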